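The azide `CS(=O)(=O)[N:9]=[N+:7]=[N-:2]` carries a methanesulfonyl group on N9, the substituted end of its nitrogen chain. N7 is the central nitrogen and bears the formal positive charge. N2 is the terminal nitrogen, with the formal negative charge and no substituent at all. The allene `C=[C:3]=[CH2:4]` is a row of three carbons. C3 is the central carbon, with two double bonds and no hydrogen: one double bond goes to C4, a methylene end, and the other to an unlabelled methylene end. Only the double bond between C3 and C4 enters the new ring. The second double bond on C3 stays as drawn and becomes an exocyclic methylene, the substituent that marks C3 as the substituted carbon. In the same way, N9 is the substituted nitrogen and N2 the terminal one.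

The two ends of the azide have to bond to C3 and C4, and there are two ways to pair them. On the substituted carbon at substituted nitrogen path, `CS(=O)(=O)[N:9]=[N+:7]=[N-:2].C=[C:3]=[CH2:4]>>C=[C:3]1[N:9](S(C)(=O)=O)[N:7]=[N:2][CH2:4]1`, N9-C3 and N2-C4 form. The ring of the product runs C3, N9, N7, N2, C4, and the nitrogen with the sulfonyl group stands next to the carbon with the exocyclic methylene. On the substituted carbon at terminal nitrogen path, `CS(=O)(=O)[N:9]=[N+:7]=[N-:2].C=[C:3]=[CH2:4]>>C=[C:3]1[N:2]=[N:7][N:9](S(C)(=O)=O)[CH2:4]1`, N9-C4 and N2-C3 form. The same five atoms now run C3, N2, N7, N9, C4, and the nitrogen with the sulfonyl group stands next to the ring methylene C4. In both products N9-N7 drops to a single bond, and C3-C4 drops to a single bond as well. Neither product carries a formal charge, and the sulfonyl group keeps all its own bonds.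

What separations do the new bonds show at each transition state, how high is each barrier, and which pairing has the smaller one?

On the substituted carbon at substituted nitrogen path the reacting atoms form a ring of five atoms at the transition state. N9-C3 at the transition state of the substituted carbon at substituted nitrogen path, 2.21 Å, is longer than N2-C4, 2.14 Å. The bond orders are of Wiberg's kind, in the IAO basis, at B3LYP-D3(BJ)/def2-SVP. In those terms, N9-C3 stands at 25% of its change in bond order at the transition state of the substituted carbon at substituted nitrogen path, and N2-C4 stands at 36% of its change in bond order.

The other pairing puts N2 on C3 and N9 on C4, again through a ring of five reacting atoms at the transition state. N2-C3 at the transition state of the substituted carbon at terminal nitrogen path, 2.12 Å, is shorter than N9-C4, 2.24 Å. By bond order, N9-C4 stands at 29% of its change in bond order at the transition state of the substituted carbon at terminal nitrogen path, and N2-C3 stands at 30% of its change in bond order. At the transition state of the substituted carbon at terminal nitrogen path, N2-C3 and N9-C4 are about equally far along.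

Where do the two saddle points stand along their paths? The transition state is early in both paths.

With both structures described, the energies can come in. What follows is electronic energy at ωB97M-V/def2-TZVP on geometries from B3LYP-D3(BJ)/def2-SVP in the gas phase, with each barrier counted from the separated molecules, wherever nothing else is named. In the computed profiles, going from the substituted carbon at substituted nitrogen path to the substituted carbon at terminal nitrogen path raises the barrier in electronic energy above the separated molecules at ωB97M-V/def2-TZVP//B3LYP-D3(BJ)/def2-SVP in the gas phase by 1.2 kcal/mol, from 21.1 kcal/mol to 22.3 kcal/mol. The substituted carbon at substituted nitrogen path is favoured over the substituted carbon at terminal nitrogen path, of the paths computed.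

What of the two products, which are isomers built on the same five ring atoms? In the calculation, the reaction energy in electronic energy between the separate, relaxed molecules of the two sides at ωB97M-V/def2-TZVP//B3LYP-D3(BJ)/def2-SVP in the gas phase on the substituted carbon at terminal nitrogen path, -41.3 kcal/mol, is lower than that on the substituted carbon at substituted nitrogen path, -39.9 kcal/mol. A second computed pair of barriers remains: the barrier in electronic energy above the separated molecules at B3LYP-D3(BJ)/def2-SVP in the gas phase on the substituted carbon at terminal nitrogen path, 16.0 kcal/mol, is higher than that on the substituted carbon at substituted nitrogen path, 14.3 kcal/mol.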